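A: How high is the barrier of this ring closure between a fluorophenyl sulfur compound and a vinyl sulfide, and how far does it differ when the surroundings change?

B: Begin with the groups on the reacting atoms, in the step as drawn: `Fc1ccc(/[CH:2]=[S+:7]/[O-:9])cc1.CS[CH:1]=[CH2:5]>>CS[C@H:1]1[O:9][S:7][C@@H:2](c2ccc(F)cc2)[CH2:5]1`. Take the left-hand partners one at a time. In `Fc1ccc(/[CH:2]=[S+:7]/[O-:9])cc1`, C2 carries one hydrogen and a para-fluorophenyl group, and it is double-bonded to S7. S7 bears a formal positive charge and is singly bonded to O9, which bears a formal negative charge. That gives a chain of three atoms, with a carbon at one end and an oxygen at the other. In `CS[CH:1]=[CH2:5]`, C1 carries one hydrogen and a methylthio group, and it is double-bonded to C5, a methylene end. The sulfur of the methylthio group stands next to C1, and no bond at that sulfur changes.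

Now read the right-hand side, `CS[C@H:1]1[O:9][S:7][C@@H:2](c2ccc(F)cc2)[CH2:5]1`. C2 is joined to C5, and O9 is joined to C1. The drawn product therefore has a ring of five atoms: O9, S7, C2, C5 and C1. The methylthio group stands on the ring carbon bonded to oxygen, and the para-fluorophenyl group stands on the ring carbon bonded to sulfur. C5 is the methylene between them. S7 and O9 bear no formal charge in the product. At the saddle point the reacting atoms form a ring of five atoms, and this transition state is endo.

No structure was relaxed in a solvent: each number there rests on single points at the gas-phase geometries and is set against the gas phase; energies are electronic, at B3LYP-D3(BJ)/def2-SVP, the barrier counted from the complex of the two partners; 0.5 kcal/mol or less counts as about the same. The saddle point in question is the one on the way to the new bonds C2-C5 and O9-C1. The calculation finds a barrier of 11.1 kcal/mol in the gas phase for this saddle point. C1 keeps its methylthio group and C2 keeps its para-fluorophenyl group throughout the step. The conductor-like model leaves the barrier unchanged to the tenth of a kcal/mol in acetonitrile and leaves it unchanged to the tenth of a kcal/mol in toluene: both count as about the same as in the gas phase. SMD lowers the barrier by 0.3 kcal/mol in acetonitrile and lowers it by 0.3 kcal/mol in toluene: both count as about the same as in the gas phase. For each solvent the two continuum models, the conductor-like one and SMD, give barriers within 0.5 kcal/mol of each other. The charges are IAO charges. The labelled atoms are C1 and C5 of the vinyl group, C2 bearing the para-fluorophenyl group, and S7 and O9; at them C2-C5 forms, O9-C1 forms, C2-S7 drops to a single bond and C5-C1 drops to a single bond. The labelled atoms bear 0.40 e less charge, whatever its sign, at the transition state than at the reactant end of the path. Of every 100 steps computed alike whose labelled atoms bear over 0.10 e less charge, signs aside, at the transition state, acetonitrile in the conductor-like model lowers the barrier in 31, leaves it about the same in 35 and raises it in 34: this step is one of the 35 with about the same barrier; in SMD acetonitrile leaves this step's barrier about the same.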